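`C/[N:6]=[N+:3](\C)[N-:5]C1CC1.FC(F)[C:1]#[CH:9]>>C[N:6]1[N:3](C)[N:5](C2CC2)[C:1](C(F)F)=[CH:9]1`

`C/[N:6]=[N+:3](\C)[N-:5]C1CC1.FC(F)(F)[C:1]#[CH:9]>>C[N:6]1[N:3](C)[N:5](C2CC2)[C:1](C(F)(F)F)=[CH:9]1`

The pair shown is made of two reactions of a single class: from left to right as drawn, a 1,3-dipolar cycloaddition of an azimine to an alkyne each time.

The left-hand side of the difluoromethyl member and of the trifluoromethyl member holds the same azimine, a chain of the three nitrogen atoms N6, N3 and N5. N6 carries a methyl group and is double-bonded to N3; N3 carries a methyl group and a positive formal charge; N5 carries a cyclopropyl group and a negative formal charge. The partner is an alkyne, with the triple bond C1-C9, a hydrogen on C9 and a substituent on C1. The right-hand side of each member is one neutral molecule with a five-membered ring, its atoms running N6, N3, N5, C1, C9. Two bonds form, N6-C9 and N5-C1. No bond is lost outright: N6-N3 drops to a single bond, C9-C1 is a double bond on the right-hand side, and the formal charges on N3 and N5 are gone. The changed group is the substituent on C1: difluoromethyl in the difluoromethyl member, trifluoromethyl in the trifluoromethyl member. On both sides its carbon is bonded directly to C1, an atom whose bonds change.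

Right-hand side less left-hand side, taken between the separate, relaxed molecules of the two sides: that is either member's reaction energy; lower means more negative or less positive, and a lower member is named only where the two differ by more than 1.0 kcal/mol; what is compared throughout is the reaction energy at B3LYP-D3(BJ)/def2-SVP in the gas phase; structures are not part of the comparison: reactants and products are those of B3LYP-D3(BJ)/def2-SVP, and so are the harmonic frequencies; free energy is meant at 298.15 K, with each molecule as an ideal gas at 1 atm; two molecules end as one in both reactions: translation and rotation are given up for vibration, a loss of entropy that the free energy counts and the electronic energy does not. For the reaction energy in electronic energy the calculation returns -61.6 kcal/mol for the difluoromethyl member and -75.7 kcal/mol for the trifluoromethyl member: a difference of 14.1 kcal/mol, and the trifluoromethyl member lies lower. In free energy, -44.0 kcal/mol is computed as the reaction energy of the difluoromethyl member, -57.9 kcal/mol as that of the trifluoromethyl member: the trifluoromethyl member is lower in reaction energy by 13.9 kcal/mol. On paper, the trifluoromethyl member's reaction forwards and the difluoromethyl member's backwards add up to an exchange, whose energy is the trifluoromethyl member's reaction energy less the difluoromethyl member's. On going from electronic energy to free energy the reaction energy of the difluoromethyl member shifts by +17.6 kcal/mol, the one of the trifluoromethyl member by +17.8 kcal/mol; that takes the difference from -14.1 kcal/mol to -13.9 kcal/mol: a change of 0.2 kcal/mol. Within the class (570 counted pairs from 377 reactions), this change of the kind of energy shifts a reaction energy by 17.1 kcal/mol and the difference within a pair by 0.7 kcal/mol, median sizes; in eight pairs out of ten the difference changes by at most 1.3 kcal/mol; ranking is possible in electronic energy for 447 pairs: in free energy the ranking comes out the same in 418, opposite in 1, too close to call in 28; this pair was itself counted. If a further pair from the class is to be judged, no correction is applied: the difference in electronic energy is taken over in free energy, and eight times out of ten that misses by 1.3 kcal/mol or less; the lower member stays the lower in 418 of 447 pairs that can be ranked; the 0.7 kcal/mol of a difference compares with 17.1 kcal/mol for a reaction energy on its own: at least double; the 1.3 kcal/mol reflects how the differences scatter, not how accurate the harmonic treatment is. Held against that rule, this pair's difference changes by 0.2 kcal/mol, within the rule's 1.3 kcal/mol; and the trifluoromethyl member keeps the lower reaction energy from electronic energy to free energy.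

How often such an estimate holds was counted on some computed cases of the class; for further cases it may hold less often.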